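Which groups sit at the reacting atoms of `[CH2:7]=[S+:9][O-:4].C/[CH:8]=[CH:2]\c1cccc(C#N)c1>>C[C@H:8]1[CH2:7][S:9][O:4][C@H:2]1c1cccc(C#N)c1`? On the alkene `C/[CH:8]=[CH:2]\c1cccc(C#N)c1`, C8 carries a methyl group and one hydrogen, and C2 carries one hydrogen and a benzene ring with a cyano group in the meta position. The methyl group and that ring are drawn on the same side of the double bond. In the sulfine `[CH2:7]=[S+:9][O-:4]`, C7 is a methylene end, double-bonded to S9; S9 has the formal positive charge and is bonded to O4, which has the formal negative charge.

The step drawn here, read from left to right, is a 1,3-dipolar cycloaddition of a sulfine (a thiocarbonyl oxide) to an alkene.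

What is new in the product `C[C@H:8]1[CH2:7][S:9][O:4][C@H:2]1c1cccc(C#N)c1`? Two bonds form: C7-C8 joins the methylene end to the methyl-bearing carbon, and O4-C2 joins the oxygen to the aryl-bearing carbon.

What happens to the drawn double bonds? C8-C2 drops to a single bond, and C7-S9 drops to a single bond.

What kind of molecule results? It is a ring of five atoms, C8, C7, S9, O4 and C2, with sulfur and oxygen as neighbours. The formal charges of the sulfine are gone from the drawing. C8 and C2 are drawn as stereocentres, each bearing its substituent outside the ring.

Each reaction energy is taken between the separate, relaxed molecules of the two sides; the two levels differ in how the energy is computed, not in the structures: the geometries are those of B3LYP-D3(BJ)/def2-SVP; the comparison is of electronic energies in the gas phase.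

This step's reaction energy reads -37.3 kcal/mol at B3LYP/def2-SVP and -44.7 kcal/mol at B3LYP-D3(BJ)/def2-SVP: a shift of -7.4 kcal/mol.

Over 512 counted steps of this class, shifts run from -11.6 kcal/mol to -7.4 kcal/mol in eight cases of ten, with a median of -9.6 kcal/mol; among those counted, this step lies at the upper end of that span.

With a further step of this class in hand, take 9.6 kcal/mol off the value at B3LYP/def2-SVP, and the result estimates that step's reaction energy at B3LYP-D3(BJ)/def2-SVP, allowing 2.2 kcal/mol, as far as that span reaches from the median; such a margin covers the move from one level to the other and says nothing of the error left at the second.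

This step by the rule: -37.3 kcal/mol less 9.6 kcal/mol comes to -46.9 kcal/mol, against -44.7 kcal/mol at B3LYP-D3(BJ)/def2-SVP, a gap of 2.2 kcal/mol, inside the margin. The def2-SVP basis is too small for the bonds of oxidised sulfur. On the same geometries the more reliable ωB97M-V/def2-TZVP gives this step a reaction energy of -36.4 kcal/mol.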